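`C/[CH:9]=[C:8](\N)[N:6]=[C:3]=O`

Four atoms make up the ring in which the bonds change at the saddle point: C9, C8, N6 and C3. The starting material `C/[CH:9]=[C:8](\N)[N:6]=[C:3]=O` is an open chain. C9 carries a methyl group and is doubly bonded to C8; C8 also bears an amino group and is joined to N6; N6 is the nitrogen of an isocyanate group whose carbon is C3. The product `C[CH:9]1[C:3](=O)[N:6]=[C:8]1N` holds the same atoms in a closed ring, with the oxygen still on C3 and the amino group still on C8.

Reading one drawing against the other gives the bookkeeping. C9-C3 forms, and this is the only new bond. C8-C9 drops to a single bond. C8-N6 rises to a double bond. N6-C3 drops to a single bond. Nothing is cut loose and no atom leaves, so the step is a plain ring closure of the chain onto its own end.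

For somebody who wants to plan around such a closure, two things are open. How high is the climb to the saddle point? And how much does that figure move when the same structures are priced by a different method? A word on conventions is needed beforehand: what follows is electronic energy at B3LYP-D3(BJ)/def2-SVP in the gas phase wherever nothing else is named, with each barrier counted from the minimum at the reactant end of the path.

The saddle point and both minima were optimised there, and for the climb the calculation gives a barrier of 28.3 kcal/mol in electronic energy above the minimum at the reactant end of the path at B3LYP-D3(BJ)/def2-SVP in the gas phase. For the closed ring against the open chain it gives a reaction energy of 7.0 kcal/mol in electronic energy between the minima at the two ends of the path at B3LYP-D3(BJ)/def2-SVP in the gas phase.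

Now the other methods, beginning with the same functional stripped of its correction term. For the climb the calculation gives a barrier of 28.5 kcal/mol in electronic energy above the minimum at the reactant end of the path at B3LYP/def2-SVP//B3LYP-D3(BJ)/def2-SVP in the gas phase. Set against the starting figure, going from B3LYP-D3(BJ)/def2-SVP to B3LYP/def2-SVP//B3LYP-D3(BJ)/def2-SVP, in electronic energy in the gas phase, moves the barrier, counted from the minimum at the reactant end of the path, by 0.2 kcal/mol, which counts as about the same.

Next comes another functional with another basis set. Here the calculation gives a barrier of 28.0 kcal/mol in electronic energy above the minimum at the reactant end of the path at M06-2X/def2-TZVP//B3LYP-D3(BJ)/def2-SVP in the gas phase, along with a reaction energy of 4.3 kcal/mol in electronic energy between the minima at the two ends of the path at M06-2X/def2-TZVP//B3LYP-D3(BJ)/def2-SVP in the gas phase. As for the shift, going from B3LYP-D3(BJ)/def2-SVP to M06-2X/def2-TZVP//B3LYP-D3(BJ)/def2-SVP, in electronic energy in the gas phase, moves the barrier, counted from the minimum at the reactant end of the path, by 0.3 kcal/mol, which counts as about the same.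

The remaining functional uses that same second basis set. With it the calculation gives a barrier of 25.5 kcal/mol in electronic energy above the minimum at the reactant end of the path at ωB97M-V/def2-TZVP//B3LYP-D3(BJ)/def2-SVP in the gas phase, along with a reaction energy of 1.0 kcal/mol in electronic energy between the minima at the two ends of the path at ωB97M-V/def2-TZVP//B3LYP-D3(BJ)/def2-SVP in the gas phase. As for the shift, going from B3LYP-D3(BJ)/def2-SVP to ωB97M-V/def2-TZVP//B3LYP-D3(BJ)/def2-SVP, in electronic energy in the gas phase, lowers the barrier, counted from the minimum at the reactant end of the path, by 2.8 kcal/mol.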